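Notes to self, read slowly. Begin at the reactant end, every bond as drawn on the left of this: `F[C:9](=[CH2:3])[N-:2][N+:1]#[C:4]c1ccccc1>>F[C:9]1=[N:2][N:1]=[C:4](c2ccccc2)[CH2:3]1`. Read the left side along the chain. C3 is a methylene end, double-bonded to C9. C9 carries the fluorine and is joined to N2, which has the formal minus charge. N2 is joined to N1, which has the formal plus charge, and N1 is triple-bonded to C4, which carries the phenyl group. The chain runs C3, C9, N2, N1, C4.

Now the right side. C4-C3 is the new bond. The right side has a five-membered ring and no formal charges. On the right C3 stands in the ring between C9 and C4 and still has two hydrogens. The fluorine stays on C9 and the phenyl group on C4. N1 and N2 stay joined to each other, so both nitrogens are ring atoms. What else changes, read off the drawing: C9-C3 drops to a single bond, N2-C9 rises to a double bond, and C4-N1 is a double bond on the right where the left has a triple bond.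

The step drawn here, read from left to right, is a 1,5-electrocyclisation of an N-vinyl nitrile imine.

Two things to pin down from here: the height of the barrier and the place of the transition state. The level is B3LYP-D3(BJ)/def2-SVP in the gas phase and the energies are given in electronic energy, unless something else is named; a barrier is counted from the minimum at the reactant end of the path. By bond order is meant the Wiberg bond order in the IAO basis, by charge the IAO charge. The path runs in one stage.

Now the path itself. Where does the transition state lie? The transition state comes at 31% of the stretch of the path in which the bonds change. Look at C4 and C3 there, the two ends of the chain: at 31% of the stretch of the path in which the bonds change the electronic energy at B3LYP-D3(BJ)/def2-SVP in the gas phase is 17.9 kcal/mol above the minimum at the reactant end of the path, with C4-C3 at 2.41 Å (bond order 0.32).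

How high is the barrier? The calculation gives a barrier in electronic energy above the minimum at the reactant end of the path at B3LYP-D3(BJ)/def2-SVP in the gas phase that comes to 17.9 kcal/mol, and beside it stands a barrier in electronic energy above the minimum at the reactant end of the path at ωB97M-V/def2-TZVP//B3LYP-D3(BJ)/def2-SVP in the gas phase that comes to 14.8 kcal/mol.

How far has the bond change come at the transition state? Judged by how far the bond change has come at the transition state, 27% (under 40% early, over 60% late), the transition state is early; the per cent of the stretch says where it lies on the way, which is another measure.

Then C4-C3 once more: at 99% of the stretch of the path in which the bonds change the electronic energy at B3LYP-D3(BJ)/def2-SVP in the gas phase is 22.2 kcal/mol below the minimum at the reactant end of the path, with C4-C3 at 1.66 Å (bond order 0.95). Careful here: the point at 99% of that stretch is not the path's end: its energy stands 15.1 kcal/mol above the minimum at the product end of the path. The step as a whole has a -37.3 kcal/mol reaction energy in electronic energy between the minima at the two ends of the path at B3LYP-D3(BJ)/def2-SVP in the gas phase. This step's reaction energy is better taken from ωB97M-V/def2-TZVP, which on the same geometries gives -48.0 kcal/mol.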